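`[Cl:4][C:9][Cl:1].CC(C)(C)C[C:2]#[CH:7]`

Notes to self on the carbene and alkyne step. Start with what sits where. C9 carries the two chlorines, Cl1 and Cl4, and no other group. C2 and C7 are the two carbons of the triple bond. C7 is the terminal carbon and bears one hydrogen. C2 is the internal carbon and bears the neopentyl group, a methylene joined to a carbon with three methyl groups. So the two ends of the triple bond differ: a hydrogen on one, a carbon chain on the other.

The reaction as drawn: `[Cl:4][C:9][Cl:1].CC(C)(C)C[C:2]#[CH:7]>>CC(C)(C)C[C:2]1=[CH:7][C@@:9]1([Cl:4])[Cl:1]`. As drawn, from left to right, this step is an addition of a singlet carbene to an alkyne (a cyclopropene forms).

Reading the drawing, C9-C7 and C9-C2 are the two new bonds. The link between C2 and C7 is drawn triple on the left and double on the right. Both chlorines are still on C9 on the right, and the neopentyl group is still on C2. The ring drawn on that side has three atoms.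

Next, the forecaster's reasoning from these structures alone. The forecaster pictured the empty orbital of the carbene taking density from the alkyne pi bond. It pictured the carbene lone pair giving density back into the pi-star orbital. The forecaster concluded that both new bonds should form through a single transition state with no intermediate. The forecaster reasoned that a highly electrophilic carbene should face a small barrier. It reasoned that a triple bond should be less nucleophilic than a double bond and should raise that barrier somewhat.

For the sequence of the two bonds, the forecaster reasoned that the neopentyl group should push pi density toward C7. It thought C7 should be the better nucleophilic site and the less shielded end. C9 should then lock onto C7 first, and C2 should be reached later as the carbene pivots. The forecaster concluded that a small barrier and a strongly exothermic reaction should place the transition state early.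

Everything from here on comes from the calculation, walking the path from the reactant end. The level is B3LYP-D3(BJ)/def2-SVP in the gas phase and the energies are given in electronic energy, unless something else is named; a barrier is counted from the complex of the two partners. By bond order is meant the Wiberg bond order in the IAO basis, by charge the IAO charge.

Where does the transition state lie? The transition state lies at 35% of the stretch of the path in which the bonds change. The blind forecast that the transition state would be early holds: judged by how far the bond changes have come, the transition state is early.

How high is that saddle point? The climb comes out as a 4.0 kcal/mol barrier in electronic energy above the complex of the two partners at B3LYP-D3(BJ)/def2-SVP in the gas phase. Beside it stands a 7.5 kcal/mol barrier in electronic energy above the complex of the two partners at ωB97M-V/def2-TZVP//B3LYP-D3(BJ)/def2-SVP in the gas phase. Now the height. The blind forecast of 9.0 kcal/mol for the barrier in electronic energy above the complex of the two partners at B3LYP-D3(BJ)/def2-SVP in the gas phase was 5.0 kcal/mol too high.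

Beyond the saddle point, the things to look at are C9 and its distances to C7 and C2, along with the energy. At 51% of the stretch of the path in which the bonds change the electronic energy at B3LYP-D3(BJ)/def2-SVP in the gas phase is 0.1 kcal/mol above the complex of the two partners, with C9-C7 at 2.35 Å (bond order 0.54), C9-C2 at 1.83 Å (0.61).

Do the two new bonds change together or one after the other? C9-C7 reaches half of its change at 50% of the stretch of the path in which the bonds change, and C9-C2 reaches half of its change at 46% of that stretch. The blind forecast that C9-C7 would change before C9-C2 along the path stays open: the calculation does not settle it.

And how many stages does the whole path have? The forecast that the path would run in one stage holds: the path runs in one stage.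

Then the same two distances once more, at the last point worth keeping in these notes. At 97% of the stretch of the path in which the bonds change the electronic energy at B3LYP-D3(BJ)/def2-SVP in the gas phase is 46.0 kcal/mol below the complex of the two partners, with C9-C7 at 1.69 Å (bond order 0.91), C9-C2 at 1.46 Å (1.01). The point at 97% of that stretch is not the path's end: its energy stands 22.5 kcal/mol above the minimum at the product end of the path. The step has a reaction energy in electronic energy between the minima at the two ends of the path at B3LYP-D3(BJ)/def2-SVP in the gas phase that comes to -68.5 kcal/mol.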